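In `c1ccc(Oc2cn[c:2]([N:8]=[N+:1]=[N-:5])[n:4]c2)cc1>>c1ccc(Oc2cn[c:2]3[n:8][n:1][n:5][n:4]3c2)cc1`, the one bond that has to be made is N4-N5, and no bond has to be broken outright; the remaining change lies in the order of C2-N8, of N8-N1 and of N1-N5, which all become aromatic. The reactant is a pyrimidine ring with two substituents on opposite carbons. C2 bears the azide group, and the ring carbon across from it bears a phenoxy group through an ether oxygen. C2 stands between two ring nitrogens, and N4 is the one of them that the azide reaches in this step. The other ring nitrogen keeps its bonds as drawn. The azide is a chain of three nitrogens, attached to C2 through N8, with N1 in the middle and N5 at the free end. As drawn, C2 and N8 share a single bond, while N8 and N1 share a double bond and N1 and N5 share another. N1 carries a formal positive charge and N5 a formal negative one. N5 is linked to N4 through N1, N8 and C2, so joining the two ends closes a ring. The product as drawn holds a five-membered ring of four nitrogens and one carbon, fused to the six-membered ring of the pyrimidine. The two rings share the bond between C2 and N4. N4 starts with two bonds to its neighbours and ends with three, its new neighbour being N5. The product carries no formal charge on any atom. No atom enters or leaves, so reactant and product are isomers. What remains for the calculation is the height of the barrier to this ring closure.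

Energies are electronic, at B3LYP-D3(BJ)/def2-SVP; the barrier is counted from the minimum at the reactant end of the path; each number in a solvent rests on single points at the gas-phase geometries and is set against the gas phase; 0.5 kcal/mol or less counts as about the same. The ring closure of the azide carries a barrier of 25.4 kcal/mol in the gas phase. The reacting atoms all lie in the azide chain and at the two ring positions C2 and N4. With the conductor-like model, acetonitrile lowers the barrier by 2.0 kcal/mol; toluene lowers it by 1.0 kcal/mol. Every atom of the phenoxy group keeps its bonds in this step. With SMD, acetonitrile lowers the barrier by 2.9 kcal/mol; toluene lowers it by 1.6 kcal/mol. For acetonitrile SMD leaves the barrier 0.9 kcal/mol below the conductor-like model's, the larger of the two gaps between the models. By charge is meant the IAO charge. The labelled atoms are C2, the ring carbon that bears the azide, N4, the ring nitrogen beside it, and N8, N1 and N5, the azide chain from its attached nitrogen to its free end; N4-N5 forms, C2-N8 gains double-bond character, and N8-N1 drops from a double bond toward a single bond. At the transition state the labelled atoms bear 0.39 e less charge, signs aside, than at the reactant end of the path. Take 100 steps computed alike whose labelled atoms bear over 0.10 e less charge, signs aside, at the transition state: acetonitrile in the conductor-like model lowers the barrier in 31 of them, leaves it about the same in 36 and raises it in 33; this step is among the 31 with the lower barrier; in SMD acetonitrile lowers this step's barrier.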